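`C[Si](C)(C)[C:3]#[N+:5][O-:9].CO[C:8]#[CH:2]>>CO[c:8]1[c:3]([Si](C)(C)C)[n:5][o:9][cH:2]1`

`CC(C)[C:3]#[N+:5][O-:9].CO[C:8]#[CH:2]>>CO[c:8]1[c:3](C(C)C)[n:5][o:9][cH:2]1`

The pair shown is made of two reactions of a single class: from left to right as drawn, a 1,3-dipolar cycloaddition of a nitrile oxide to an alkyne each time.

Both the trimethylsilyl member and the isopropyl member take the same alkyne on the left-hand side, with a methoxy group on C8 and a hydrogen on C2. In each, the partner is a nitrile oxide: a chain of C3, N5 and O9 with a triple bond between C3 and N5, a positive charge on N5 and a negative charge on O9. On the right-hand side of each stands one molecule, a five-membered ring running C3, N5, O9, C2, C8 and back to C3. Two bonds are new there, the same pair in both members: C3-C8 forms and O9-C2 forms. The triple bonds between C3 and N5 and between C8 and C2 are gone, and each of those atom pairs is now linked by a ring bond. The formal charges on N5 and O9 are gone as well. The one group that changes is the substituent on C3: trimethylsilyl, bound through silicon, in the trimethylsilyl member, and isopropyl, bound through its central carbon, in the isopropyl member. On both sides of each reaction that group stands directly on C3, an atom whose bonds change.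

Lower means more negative or less positive, and a lower member is named only where the two differ by more than 1.0 kcal/mol; structures are not part of the comparison: reactants and products are the gas-phase ones in both media; the reaction energies compared are electronic ones, from the single level B3LYP-D3(BJ)/def2-SVP; right-hand side less left-hand side, taken between the separate, relaxed molecules of the two sides: that is either member's reaction energy.

The trimethylsilyl member has a reaction energy of -71.9 kcal/mol in the gas phase, the isopropyl member one of -85.3 kcal/mol: the isopropyl member is lower in reaction energy by 13.4 kcal/mol.

In a conductor-like polarizable continuum model of acetonitrile the reaction energy of the trimethylsilyl member is -70.4 kcal/mol and that of the isopropyl member -82.6 kcal/mol, so that the isopropyl member lies 12.2 kcal/mol lower.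

On paper, the isopropyl member's reaction forwards and the trimethylsilyl member's backwards add up to an exchange, whose energy is the isopropyl member's reaction energy less the trimethylsilyl member's.

On going from the gas phase to the conductor-like model of acetonitrile the reaction energy of the trimethylsilyl member shifts by +1.5 kcal/mol, the one of the isopropyl member by +2.7 kcal/mol; the difference reads -13.4 kcal/mol in the gas phase and -12.2 kcal/mol in the conductor-like model of acetonitrile and so changes by 1.2 kcal/mol.

Within the class (101 counted pairs from 82 reactions), the median sizes are 2.1 kcal/mol for the shift of a reaction energy and 0.4 kcal/mol for the change of a difference; in eight pairs out of ten the change stays at 0.9 kcal/mol or less; of 61 pairs with a lower member in the gas phase, that member is still the lower in the conductor-like model of acetonitrile in 55, the other one in none, and the call is too close in 6; this pair was itself counted.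

In the case of one more pair from this class, carry the difference in the gas phase over unchanged; eight times out of ten the difference in the conductor-like model of acetonitrile lies within 0.9 kcal/mol of that; in 55 of the 61 ranked pairs the lower member stays the same; for a single reaction energy the median shift is 2.1 kcal/mol, two times the difference's 0.4 kcal/mol or more; the counts compare one setting with the other and give no verdict on the continuum model.

In this pair the difference changes by 1.2 kcal/mol, outside the rule's 0.9 kcal/mol; and the isopropyl member keeps the lower reaction energy from the gas phase to the conductor-like model of acetonitrile.

How often such an estimate holds was counted on some computed cases of the class; for further cases it may hold less often.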